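What does this step do, and how high is its barrier: `C/[C:9](=[CH:1]/[C:4](CC#N)=[O:2])[O:6][SiH3:7]>>C[C:9](/[CH:1]=[C:4](/CC#N)[O:2][SiH3:7])=[O:6]`?

Start with the left side of the arrow. C9 carries a methyl group and O6, and the silyl group, with Si7 at its centre, sits on O6. C9 is double-bonded to C1, which bears one hydrogen. C1 is joined to C4, and C4 carries a cyanomethyl group and a double bond to O2. On the right side, Si7 sits on O2 instead.

That gives us the bonds to follow. O2-Si7 forms and O6-Si7 breaks. Across the five atoms between them the drawing swaps its double bonds: C4-C1 rises to a double bond and C9-O6 rises to a double bond, while O2-C4 drops to a single bond and C1-C9 drops to a single bond.

As drawn, from left to right, this step is a 1,5-shift of a silyl group between the two oxygens of a silyl enol ether of a 1,3-dicarbonyl compound.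

From these structures one would expect Si7 to pass through a state bound to both oxygens at once. The forecaster reasoned that silicon would readily accept one further neighbour. The forecaster concluded that O2-Si7 should run ahead of O6-Si7 along the path. The forecaster judged that a nearly symmetric cyclic arrangement with a nearly balanced energy should place the transition state central. Making and breaking should overlap strongly, and the forecaster expected one smooth stage with no intermediate. The forecaster reasoned that a cyclic shift of so small a silyl group should be easy, and it judged the barrier accordingly.

Now we can walk the path, and its energies need a convention. Barriers are counted from the minimum at the reactant end of the path; unless something else is named they are given in electronic energy, in the gas phase, at B3LYP-D3(BJ)/def2-SVP. The bonds need one too: the bond orders are of Wiberg's kind, in the IAO basis and the charges are IAO charges.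

Keep your eye on Si7 and its two oxygens, O2 and O6. At 25% of the stretch of the path in which the bonds change the electronic energy at B3LYP-D3(BJ)/def2-SVP in the gas phase is 1.9 kcal/mol above the minimum at the reactant end of the path, with O2-Si7 at 2.09 Å (bond order 0.28), O6-Si7 at 1.78 Å (0.62).

Where does the transition state lie? The transition state comes at 53% of the stretch of the path in which the bonds change. The blind forecast that the transition state would be central holds: judged by how far the bond changes have come at the transition state, 51% on average (under 40% early, over 60% late), the transition state is central; the per cent of the stretch says where it lies on the way, which is another measure.

How high is that pass? The calculation gives a barrier of 4.5 kcal/mol in electronic energy above the minimum at the reactant end of the path at ωB97M-V/def2-TZVP//B3LYP-D3(BJ)/def2-SVP in the gas phase. Beside it stands a barrier of 5.4 kcal/mol in electronic energy above the minimum at the reactant end of the path at B3LYP-D3(BJ)/def2-SVP in the gas phase. The blind forecast of 14.0 kcal/mol for the barrier in electronic energy above the minimum at the reactant end of the path at B3LYP-D3(BJ)/def2-SVP in the gas phase came out 8.6 kcal/mol too high.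

Do O2-Si7 and O6-Si7 change together or one after the other? O2-Si7 is half changed at 44% of the stretch of the path in which the bonds change, and O6-Si7 is half changed at 59% of that stretch. On the sequence, the blind forecast that O2-Si7 would change before O6-Si7 along the path has the numbers leaning in its favour: they put O2-Si7 ahead, though not by enough on every measure for a firm call. As for the course of the bond changes, the forecast that the path would run in one stage holds: along the path the bonds change in one stage.

Look once more at Si7 and its two oxygens. At 99% of the stretch of the path in which the bonds change the electronic energy at B3LYP-D3(BJ)/def2-SVP in the gas phase is 1.4 kcal/mol above the minimum at the reactant end of the path, with O2-Si7 at 1.74 Å (bond order 0.67), O6-Si7 at 2.33 Å (0.18).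

Computed for the step as a whole is a reaction energy in electronic energy between the minima at the two ends of the path at B3LYP-D3(BJ)/def2-SVP in the gas phase that comes to 0.7 kcal/mol.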